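Start at the reactant end of the path, with nothing on trust but the structures as drawn: `F[B-:3](F)([CH2:4][CH:1]=[CH2:9])[N+:8](Cc1ccncc1)=[CH2:5]>>F[B:3](F)[N:8](Cc1ccncc1)[CH2:5][CH2:9][CH:1]=[CH2:4]`. The step drawn here, read from left to right, is a transfer of the allyl group from boron to the imine carbon within the adduct of an allylborane with an imine, over a ring of six, giving an aminoborane.

Check the left side atom by atom. B3 carries two fluorines and the formal negative charge. It is bonded to N8 and to C4, the methylene of the allyl group, and that group runs on from C4 to C1 and ends in the double bond C1-C9. N8 carries the formal positive charge, a methylene that leads to a pyridine ring, and a double bond to C5. Now recount the chain: B3, C4, C1, C9, C5, N8, and N8 is bonded back to B3. C9 and C5 are the two ends of that chain of six atoms, and neither is bonded to the other yet.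

Check the right side the same way. C9-C5 forms, a new bond. C4-B3 breaks. C1-C4 rises to a double bond. C9-C1 drops to a single bond, and N8-C5 drops to a single bond as well. B3 keeps both fluorines and its bond to N8, and the formal charges on B3 and N8 are gone. The allyl group now hangs on C5 through C9, and C4 is a terminal methylene.

A drawing of two ends gives neither a height nor a place on the path, and those need numbers. Counting needs a convention: unless something else is named, barriers are counted from the minimum at the reactant end of the path and given in electronic energy, in the gas phase, at B3LYP-D3(BJ)/def2-SVP. For the bonds, bond orders are Wiberg bond orders in the IAO basis.

In the calculation, the six atoms of that chain form the ring of the transition state, and its shape is a boat. Where on the path does this transition state stand? The transition state lies at 45% of the stretch of the path in which the bonds change. And how high does it stand? The calculation puts it at a 9.4 kcal/mol barrier at B3LYP-D3(BJ)/def2-SVP in the gas phase, in electronic energy, above the minimum at the reactant end of the path. Beside that number stands a 13.6 kcal/mol barrier at ωB97M-V/def2-TZVP//B3LYP-D3(BJ)/def2-SVP in the gas phase, in electronic energy, above the minimum at the reactant end of the path.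

What do C9-C5 and C4-B3 look like just beyond that saddle point? 51% of the way along the stretch of the path in which the bonds change, the electronic energy at B3LYP-D3(BJ)/def2-SVP in the gas phase lies 8.8 kcal/mol above the minimum at the reactant end of the path; C9-C5 measures 2.06 Å (bond order 0.52), C4-B3 measures 1.94 Å (0.47).

Does anything remain of C4-B3 further along? 96% of the way along that stretch, the energy lies at -17.3 kcal/mol; C9-C5 measures 1.59 Å (bond order 0.95), C4-B3 measures 2.54 Å (0.06).

Careful: the path goes on beyond the point at 96% of that stretch: the energy there is still 9.7 kcal/mol above the minimum at the product end of the path. The calculation gives a reaction energy of -27.0 kcal/mol at B3LYP-D3(BJ)/def2-SVP in the gas phase, in electronic energy, between the minima at the two ends of the path.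

Did C9-C5 and C4-B3 change one after the other, or at once? Along the path C9-C5 and C4-B3 change together.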